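Notes to self on this step: `[H]/N=[CH:7]\[NH2:6].N[C:5]#[N:4]>>[H]/N=[CH:7]\[C:5](N)=[N:4]/[NH2:6]`.

The forecaster's first thought on seeing the two structures was that this should be a four-centre exchange. Partner A is `[H]/N=[CH:7]\[NH2:6]`, which bears N6 and C7, and partner B is `[N:4]#[C:5]N`, which bears N4 and C5.

Read straight off the drawing: C7 starts out bonded to N6 and to the other nitrogen of partner A, and C5 sits in a triple bond to N4 with an amino group on it. In the product C7 is bonded to C5 and N6 is bonded to N4. So C7-C5 forms, N6-N4 forms and N6-C7 breaks: two bonds form and one breaks, through a ring of four atoms at the transition state, made of C7, C5, N4 and N6. C5-N4 is drawn as a triple bond on one side and as a double bond on the other.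

The forecaster reasoned that such a ring should force poor overlap between the triple bond of partner B and the single bond that has to break. N6-C7 would be even harder to sever, since that bond would carry some double-bond character within partner A. The forecaster judged that steps of this type should be strongly disfavoured. The forecaster concluded that the barrier above the complex of the two partners should lie in the range of thermally forbidden four-centre rearrangements.

On geometry, the forecaster expected C7-C5 to be formed only in part at the saddle point, because a bond to the carbon of a triple bond would need close approach before bonding develops. The forecaster expected N6-C7 to be stretched from its length in partner A, with N6 already partly engaged with N4. The forecaster inferred that the transition state should be central, because the breaking of N6-C7 and the transfer of N6 would both have progressed while C7-C5 was still forming.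

Now the calculation, geometry to begin with. Start with the carbon-carbon bond that forms. The optimised structures have C7-C5 measuring 1.48 Å at the product end of the path and C7-C5 measuring 1.60 Å at the transition state. The forecast of 2.00 Å for C7-C5 came out 0.40 Å too long.

Next comes the bond that breaks. The path takes it from N6-C7 measuring 1.36 Å at the reactant end of the path to N6-C7 measuring 1.55 Å at the transition state. The forecast of 1.90 Å for N6-C7 came out 0.35 Å too long.

Then the nitrogen-nitrogen bond that forms. Here the computed geometry has N6-N4 measuring 1.90 Å, against N6-N4 measuring 1.37 Å at the product end of the path.

Lengths alone leave open how far each bond has come, so on to electron counts. The bond orders are of Wiberg's kind, in the IAO basis and the charges are IAO charges. The computed structure carries C7-C5 with a bond order of 0.77 at the transition state, N6-N4 with a bond order of 0.59 and N6-C7 with a bond order of 0.82. Beside them stands C5-N4 with a bond order of 1.78. In terms of progress, C7-C5 has covered 75% of the way to its product bond order, and N6-N4 has covered 53% of the way to its product bond order. On the third bond, N6-C7 has covered 34% of the way to its product bond order. On average the three forming and breaking bonds stand at 54% of their change in bond order, with a synchronicity of 0.81 at the transition state. The blind forecast that the transition state would be central holds: the saddle point is central.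

Bond by bond, at the transition state, C7-C5 is further along than N6-N4, and at the transition state, N6-C7 is less advanced than N6-N4. As for the sequence, along the path C7-C5 changes before N6-C7. The motion across the saddle point comes with a single imaginary frequency of 557i cm-1, and of the stretching of the three forming and breaking bonds in the imaginary mode, N6-N4 makes up 77%.

Charges, each atom at both points of the path. One nitrogen has -0.47 e on N6 at the reactant end of the path and -0.34 e on N6 at the transition state. The other has -0.35 e on N4 at the reactant end of the path and -0.28 e on N4 at the transition state.

Energies come last in these notes. The level is B3LYP-D3(BJ)/def2-SVP in the gas phase and the energies are given in electronic energy, unless something else is named; a barrier is counted from the complex of the two partners. The frontier orbitals go down here as well. Partner A has the HOMO of partner A at -6.5 eV at B3LYP-D3(BJ)/def2-SVP and the LUMO of partner A at 1.1 eV at B3LYP-D3(BJ)/def2-SVP. Partner B has the HOMO of partner B at -7.5 eV at B3LYP-D3(BJ)/def2-SVP and the LUMO of partner B at 0.5 eV at B3LYP-D3(BJ)/def2-SVP. Across the pair, the gap from the HOMO of partner A to the LUMO of partner B at B3LYP-D3(BJ)/def2-SVP, 7.0 eV, is smaller than the gap from the HOMO of partner B to the LUMO of partner A at B3LYP-D3(BJ)/def2-SVP, 8.5 eV.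

What does it cost to bring the two molecules into the shape they have at the saddle point? The electronic distortion energy of partner B at B3LYP-D3(BJ)/def2-SVP in the gas phase, 28.4 kcal/mol, is smaller than that of partner A, 41.4 kcal/mol. The distorted pair then has an electronic interaction energy of 0.8 kcal/mol between the two distorted partners at the transition state at B3LYP-D3(BJ)/def2-SVP in the gas phase. The step as a whole comes with a 22.1 kcal/mol reaction energy in electronic energy between the minima at the two ends of the path at B3LYP-D3(BJ)/def2-SVP in the gas phase.

Three barrier figures close the page. One is a barrier in electronic energy above the complex of the two partners at M06-2X/def2-TZVP//B3LYP-D3(BJ)/def2-SVP in the gas phase that comes to 92.6 kcal/mol. Another is a barrier in electronic energy above the complex of the two partners at ωB97M-V/def2-TZVP//B3LYP-D3(BJ)/def2-SVP in the gas phase that comes to 89.6 kcal/mol. The third is a barrier in electronic energy above the complex of the two partners at B3LYP-D3(BJ)/def2-SVP in the gas phase that comes to 85.8 kcal/mol. The blind forecast of 55.0 kcal/mol for the barrier in electronic energy above the complex of the two partners at B3LYP-D3(BJ)/def2-SVP in the gas phase came out 30.8 kcal/mol too low.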